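`[Rh+2:1]<-1<-2<-3<-4([O:7]C(C)=[O:2])(<-[n:4]5c(-c6[cH:6]cccn6)nc(O)c(c5C(=O)[NH:3]CCC5CCCCC5)O)<-[c]5([c-]1([c]2(C)[c]3([c]54C)C)C)C`

We begin with the organic partner, a pyrimidine held on Rh1 through its ring nitrogen N4, with a pyridine ring on the carbon beside N4, two hydroxyl groups on the far side, and on the other carbon beside N4 an amide whose nitrogen bears H3 and a chain ending in a cyclohexane ring. Here is the step on our board: `[Rh+2:1]<-1<-2<-3<-4([O:7]C(C)=[O:2])(<-[n:4]5c(-c6[cH:6]cccn6)nc(O)c(c5C(=O)[NH:3]CCC5CCCCC5)O)<-[c]5([c-]1([c]2(C)[c]3([c]54C)C)C)C>>[Rh+2:1]<-1<-2<-3<-4<-5([c:6]6cccnc6-c6[n:4]1c(c(O)c(O)n6)C(=O)[NH:3]CCC1CCCCC1)(<-[O:7]=C([OH:2])C)<-[c]1([c-]2(C)[c]5(C)[c]3(C)[c]41C)C`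

The ligands on Rh1 at the start include pentamethylcyclopentadienyl and acetate. The acetate holds Rh1 through O7, and O2 hangs free. On the pyridine ring, C6 carries H6. At the start C6 is within reach of Rh1, a contact that is not drawn. By the drawing, Rh1-C6 and H6-O2 form, and C6-H6 breaks. The step is a carbon-hydrogen cleavage at rhodium in which a bound carboxylate takes the hydrogen. Opening the carboxylate chelate comes before this step and is not in the barrier. The source of both energies and geometries is the neural network potential OrbMol v2.

The forecaster worked from the structures, the kind of step and a remark on the starting form, with no number in view, and took the metal for a cationic, electron-poor rhodium centre under a bulky, donating ring, with O2 free as an internal base and N4 anchoring a closing ring well suited to cyclometalation. The pyridine nitrogen, the forecaster reasoned, made H6 relatively acidic and favoured a carbanion-like carbon on rhodium. With C6 already touching Rh1, much of the cost of rotating the biaryl link had been paid, which left a modest barrier, mainly the stretching of C6-H6 while O2 swung into position. The bulky ring and the amide beside N4 added some crowding, but the amide stood away from the changing bonds, and the bare cation favoured tight intramolecular transfer. The forecaster judged the step mildly downhill, with the new rhodium-aryl bond and the relief of the strained side-on contact paying for the lost anionic acetate donor. The saddle was pictured as fairly late in metal-carbon bonding, with Rh1-C6 near its final length and the proton roughly midway but still nearer carbon.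

Now we turn to the calculation. OrbMol v2 imitates ωB97M-V/def2-TZVPD; a small network trained at that level on like steps corrected the electronic energies. The system bears one positive charge in all, and no counterion was included. Values are gas-phase electronic energy, measured from the starting form. On the board we mark a saddle point 15.4 kcal/mol above the start. A single starting conformer stands behind the barrier. For the barrier the forecast stood at 9.0 kcal/mol, 6.4 kcal/mol too low. The end lies 1.6 kcal/mol above the start, which leaves a return barrier of 13.8 kcal/mol. The guess of -4.0 kcal/mol for end minus start lay 5.6 kcal/mol too low. Electronic energies hold no zero-point energy, and a hydrogen moves in this step.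

Next we write down the geometry. Rh1-C6 is 2.61 Å in the reactant form, 2.21 Å in the transition structure and 2.02 Å in the product form. For Rh1-C6 in the transition state the guess was 2.20 Å, 0.01 Å too short. C6-H6 moves from 1.08 Å in the reactant form to 1.33 Å at the saddle. The guess of 1.33 Å for C6-H6 at the saddle point met the computed value. At the saddle point H6-O2 is 1.31 Å, in the product form 0.99 Å. At the saddle point the angle C6-H6-O2 comes to 164°. Rh1-O7 is 2.08 Å in the reactant form, 2.13 Å in the transition state and 2.20 Å in the product form. At the transition state the angle N4-Rh1-C6 is 78°, in the product form 79°. At the transition state the angle O7-Rh1-C6 comes to 99°. Last we look to the amide: in the reactant form the contact H3···O7 is 1.9 Å, at the transition state 1.9 Å, in the product form 2.0 Å.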